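The forecaster could see the structures of the step and the bonds that change, and it could see no number of the calculation.

The step as drawn: `C[C@@:3](Oc1ccccc1)([N@H+:5]1C[C@@H]2CC[C@H]1CN2c1c(F)c(N)c2c(=O)c(C(=O)O)cn(C3CC3)c2c1F)[O-:10].c1[c:4]([nH:8]ccc1)=[O:11]>>[C@@H]12CC[C@H](N(C2)c2c(c3n(cc(c(=O)c3c(c2F)N)C(=O)O)C2CC2)F)C[N:5]1[C@:3](C)([OH:10])Oc1ccccc1.[OH:11][c:4]1[n:8]cccc1`

The drawing shows a proton relay by way of 2-pyridone which converts a zwitterionic tetrahedral adduct into the neutral one.

What can be read off the drawing? On the left, C3 carries a methyl group, a phenoxy group, O10 and N5. O10 bears a formal negative charge. N5 is a ring nitrogen with a formal positive charge, and it carries H5. The pyridone is a six-membered ring in which N8 carries H8 and C4 carries O11. O10-H8 and H5-O11 form, while N5-H5 and N8-H8 break. On the right, O10 carries the former H8, O11 carries the former H5, and N5 bears no formal charge.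

What might one foresee from this? The forecaster reasoned that the charge-separated substrate would lie very high in energy in the gas phase. Nothing outside the two partners would stabilise that separation, so removing the charges should release a great deal of energy. It reasoned that this gain should outweigh the supposed cost of moving the pyridone to its hydroxy tautomer, which it mistook for the less favoured one (for the free molecule in the gas phase, the hydroxy form is slightly favoured). The step should be strongly downhill, and the transition state should come early.

The forecaster expected O10 to remain a very strong base. H8 should have moved further than H5 at the saddle, and H5 should remain mainly on N5. The forecaster argued that the proton on N5 would be a weaker driver until negative charge built on the pyridone. That charge should develop only as H8 left N8. The barrier should mostly reflect the cost of compressing the ring of contacts around C3 and of moving H8 across a very flat energy profile.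

How high is the climb?

The source of the geometries and energies is OrbMol v2 (a neural network potential).

Gas-phase electronic energy is meant, counted from the minimum at the start of the path; at the start of the path the molecules form one complex.

Overall, the step comes with a reaction energy that comes to -2.9 kcal/mol from the first minimum to the last, the products staying together as one complex. At this level, and from complex to complex, the step is less downhill than the forecaster expected. For the climb itself, the calculation gives a barrier of 3.8 kcal/mol. The blind forecast of 2.5 kcal/mol for the barrier ended up 1.3 kcal/mol too low. One arrangement and conformer of the partners was followed, and a lower one is not ruled out.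

How far have the bonds changed? GFN2-xTB provided the bond orders, of Wiberg's kind. The two carbon-oxygen bonds on the list come with a C3-O10 bond order of 1.15 at the saddle and an O11-C4 bond order of 1.38.

Now H8, which stands between N8 and O10. The optimised structures have N8-H8 measuring 1.05 Å in the path's first minimum and N8-H8 at 1.34 Å at the saddle. The forecast of 1.20 Å for N8-H8 was 0.14 Å too short. On the oxygen side of this proton stand O10-H8 at 1.16 Å in the transition structure and O10-H8 at 0.99 Å in the path's last minimum. The bond orders around H8 are an N8-H8 bond order of 0.36 at the saddle point and an O10-H8 bond order of 0.50.

What of H5, which stands between N5 and O11? Its bond orders are an N5-H5 bond order of 0.70 and an H5-O11 bond order of 0.18. The computed geometries on the nitrogen side have N5-H5 measuring 1.04 Å at the path's start and N5-H5 at 1.10 Å in the transition structure. On the oxygen side come H5-O11 at 1.00 Å at the product end of the path and H5-O11 at 1.51 Å at the transition state. The forecast of 1.50 Å for H5-O11 lay 0.01 Å too short. The potential was trained to match ωB97M-V/def2-TZVPD. To match DFT on similar steps, the energy of the saddle point was lowered by three tenths of a kcal/mol. Zero-point energy is not part of the electronic energies, and a hydrogen moves in this step.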